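`C[O:2][C@@:4]1(CC(F)(F)F)[N:8]=[N:6]1`

Look at the carbon labelled C4 in `C[O:2][C@@:4]1(CC(F)(F)F)[N:8]=[N:6]1`, and you find four bonds on it. Two of them go to nitrogen, to N6 and N8. A third goes to O2, which carries a methyl group, so C4 bears a methoxy group. The fourth goes to a methylene carbon, and that carbon carries a trifluoromethyl group, which places the three fluorine atoms one carbon further out. What about the nitrogens? N6 and N8 are joined to each other by a double bond, and neither bears any other group. So C4, N6 and N8 make a three-membered ring, and both substituents of that ring stand on C4. Here is the whole reaction as drawn: `C[O:2][C@@:4]1(CC(F)(F)F)[N:8]=[N:6]1>>C[O:2][C:4]CC(F)(F)F.[N:8]#[N:6]`. As drawn, from left to right, this step is a loss of dinitrogen from a diazirine to a carbene.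

Which bonds change? Two bonds break, C4-N8 and C4-N6, and the three-membered ring is gone with them. N8-N6 rises to a triple bond, and this pair of atoms leaves as `N#N`, a molecule of its own. And what does C4 bear now? In `C[O:2][C:4]CC(F)(F)F` it has two bonds, the one to O2 and the one to the methylene carbon, and it is the carbene carbon of the product. O2-C4 is drawn as a single bond on both sides of the arrow. The methyl group on O2 and the trifluoromethyl group on the methylene carbon are drawn unchanged. No hydrogen atom changes place as drawn, and no formal charge stands on any atom of the three species.

Both barriers are electronic energies in the gas phase, counted from the reactant at its lowest located minimum, on geometries from B3LYP-D3(BJ)/def2-SVP. Between B3LYP/def2-SVP and B3LYP-D3(BJ)/def2-SVP this step's barrier moves by -0.3 kcal/mol: from 28.3 kcal/mol to 28.0 kcal/mol. The class's own record, 56 steps computed alike: a median move of -0.2 kcal/mol, eight of ten from -0.9 kcal/mol to +0.7 kcal/mol: this step lies inside that span. A small median move, -0.2 kcal/mol: what counts on a next step of this class computed alike is the allowance, 0.9 kcal/mol around the barrier at B3LYP/def2-SVP with the median added: it held in eight of ten or more of these steps. On this step itself 28.3 kcal/mol with the median added gives 28.1 kcal/mol, 0.1 kcal/mol from the 28.0 kcal/mol at B3LYP-D3(BJ)/def2-SVP: within that allowance; with nothing added the two barriers lie 0.3 kcal/mol apart; this step is one of the 56 steps counted.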